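`O=[C:9]=[CH:1]Cl.O=[C:6]=[CH:8]C(F)(F)F`

Question: which atoms does this step join, and what stands on them? A chlorine atom and a hydrogen sit on C1 of `O=[C:9]=[CH:1]Cl`, next to the central ketene carbon C9, which bears the oxygen. A trifluoromethyl group and a hydrogen sit on C8 of `O=[C:6]=[CH:8]C(F)(F)F`, next to the central ketene carbon C6, which also bears an oxygen. The product as drawn is `O=[C:9]1[C@H:1](Cl)[C:6](=O)[C@H:8]1C(F)(F)F`. As drawn, from left to right, this step is a [2+2] cycloaddition of two ketenes to a cyclobutane-1,3-dione. Two bonds form. C1-C6 joins the chlorine-bearing carbon to the central carbon of the other ketene. C9-C8 joins the trifluoromethyl-bearing carbon to the central carbon of the chlorine-bearing ketene. C1-C9 drops to a single bond, and C8-C6 drops to a single bond. The four-membered ring of the product runs through C9, C1, C6 and C8, with a carbonyl group at C9 and at C6. In that ring, C1 keeps its chlorine atom between the two carbonyl carbons, and C8 has its trifluoromethyl group in the same kind of position. The drawing gives C1 and C8 each a defined configuration. The level is B3LYP-D3(BJ)/def2-SVP throughout, and the kind of energy is electronic; each barrier stands above the separated molecules; the geometries are those optimised in the gas phase, and a solvent model enters by single-point energies on them. The barrier of this step is 16.4 kcal/mol in the gas phase, 12.6 kcal/mol in a conductor-like polarizable continuum model of toluene; the shift with the change of medium is -3.8 kcal/mol. Looking at all 51 counted steps of this class, the median shift of the barrier is -2.5 kcal/mol; eight of ten lie between -3.5 kcal/mol and -1.7 kcal/mol; this step does not belong to those counted and lies below that span. When a further step of the class is taken up, to get the barrier in the conductor-like model of toluene, take 2.5 kcal/mol off the one in the gas phase, the margin being 1.0 kcal/mol, the farthest that the span runs from its median; no error of a continuum model is in that margin, only the spread of the shift. Carried out on this step, the rule gives 16.4 kcal/mol less 2.5 kcal/mol, that is 13.9 kcal/mol, and the calculation in the conductor-like model of toluene has 12.6 kcal/mol, so that 1.3 kcal/mol lies between the two, outside the margin; without the 2.5 kcal/mol of the rule the gap is 3.8 kcal/mol.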